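Student: How high is the barrier when `[CH3:3][N:6](O)[CH:1]1CCO[NH:9]1` splits off dihydrogen, and what does the transition state look like?

Tutor: Let us begin where a forecaster began who saw only the drawn structures. The forecaster pictured the six atoms H9, N9, C1, N6, C3 and H3 closing into a ring. It reasoned that a loss of dihydrogen in one step should be costly, since two strong bonds to hydrogen would have to give way while the new bond between the hydrogens would still be weak. The forecaster thought that the lone pairs on the nitrogens should ease the cost, and that the hydroxyl group on N6 should steady the emerging oxime. The forecaster concluded that the barrier should still lie above that of an ordinary pericyclic hydrogen shift. For the geometry, the forecaster argued that the cleavage of C1-N6 would push the flow of electrons, so that this bond should be strongly stretched at the saddle point. The forecaster judged that N9-H9 should be moderately stretched. With the breaking bonds part of the way along and the product double bonds only partly made, it expected a central transition state.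

Now the structures themselves. In `O[N:6]([CH3:3])[CH:1]1CCO[NH:9]1` the methyl carbon C3 and the ring carbon C1 both hang on N6, and N9 in the ring carries H9. The whole change is `O[N:6]([CH3:3])[CH:1]1CCO[NH:9]1>>C1C[CH:1]=[N:9]O1.O[N:6]=[CH2:3].[H][H]`. H9-H3 forms. C3-H3 breaks, C1-N6 breaks and N9-H9 breaks. The fragments are `C1=NOCC1`, `C=NO` and `[H][H]`.

Take the geometry next, starting with the bond between the two heavy fragments. The calculation gives C1-N6 at 1.46 Å at the reactant end of the path and C1-N6 at 2.26 Å at the transition state. On this length, the forecast of 2.00 Å for C1-N6 is 0.26 Å shorter than the calculated value. The bond from nitrogen to hydrogen comes next, where the calculation gives N9-H9 at 1.02 Å at the reactant end of the path and N9-H9 at 1.35 Å at the transition state. On this length, the forecast of 1.27 Å for N9-H9 is 0.08 Å shorter than the calculated value and counts as a hit. The other two forming or breaking bonds of the ring appear in the calculation with C3-H3 at 1.52 Å and H9-H3 at 0.97 Å.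

How far have the bonds come? A word on the measure: bond orders are Wiberg bond orders in the IAO basis and charges are IAO charges, at B3LYP-D3(BJ)/def2-SVP. By the calculation, C1-N6 has made 72% of its change in bond order at the transition state, and H9-H3 has made 44% of its change in bond order. For the two breaking bonds to hydrogen, C3-H3 has made 60% of its change in bond order, and N9-H9 has made 55% of its change in bond order. The calculation also finds that on average the four forming and breaking bonds stand at 58% of their change in bond order. On the position of the saddle point, the blind forecast that the transition state would be central holds: this is a central transition state.

That leaves your question about the height. The convention is this: barriers are counted from the minimum at the reactant end of the path; unless something else is named they are given in electronic energy, in the gas phase, at ωB97M-V/def2-TZVP//B3LYP-D3(BJ)/def2-SVP. The calculation gives a barrier in electronic energy above the minimum at the reactant end of the path at ωB97M-V/def2-TZVP//B3LYP-D3(BJ)/def2-SVP in the gas phase that comes to 72.7 kcal/mol. On the barrier, the blind forecast of 40.0 kcal/mol for the barrier in electronic energy above the minimum at the reactant end of the path at ωB97M-V/def2-TZVP//B3LYP-D3(BJ)/def2-SVP in the gas phase lies 32.7 kcal/mol under the calculated value.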